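On the left of `C/[N:3]=[C:1](\C)[O:9][c:4]1ccccc1[N+](=O)[O-]>>C[N:3]([C:1](C)=[O:9])[c:4]1ccccc1[N+](=O)[O-]`, a methyl group sits on N3, a second methyl group sits on C1, and a nitro group sits on the ring carbon next to C4. As drawn, from left to right, this step is a Chapman rearrangement. The reactant is an aryl imidate: N3 is joined to C1 by a double bond, C1 is joined to O9 by a single bond, and O9 links that carbon to C4 of the six-membered benzene ring. The product is an amide and an isomer of the reactant: N3 now carries three carbon partners, its methyl group, C1 and C4, and O9 is the carbonyl oxygen on C1, bonded to no other atom. The new bond on the product side is C4-N3, and the bond that is gone is C4-O9. C4 passes from O9 to N3, two atoms that are both bonded to C1. Within that unit, O9-C1 rises to a double bond and C1-N3 drops to a single bond. Each side is a neutral molecule, with formal charges only on the nitro group, plus on its nitrogen and minus on one oxygen. A reaction energy is the difference between the reactant and the product, each at its lowest located minimum; both levels are run on one set of geometries, from B3LYP-D3(BJ)/def2-SVP; the comparison is of electronic energies in the gas phase. At B3LYP-D3(BJ)/def2-SVP this step's reaction energy is -17.7 kcal/mol; at ωB97M-V/def2-TZVP it is -17.1 kcal/mol: a shift of +0.6 kcal/mol. For this class (151 counted steps), shifts run from 0.0 kcal/mol to +2.1 kcal/mol in eight cases of ten, with a median of +1.2 kcal/mol; among those counted, this step lies inside that span. On a further step of the class, add 1.2 kcal/mol to its reaction energy at B3LYP-D3(BJ)/def2-SVP to estimate the one at ωB97M-V/def2-TZVP, allowing 1.2 kcal/mol, that span's farthest reach from its median; that margin is on the change of level alone. This step by the rule: -17.7 kcal/mol plus 1.2 kcal/mol comes to -16.5 kcal/mol; at ωB97M-V/def2-TZVP the calculation gives -17.1 kcal/mol, a gap of 0.6 kcal/mol, inside the margin.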